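`O=[N+]([O-])c1cccc(-[n:5]2[n:7][cH:2][n:1][n:8]2)c1`

Tetrazole step, notes for later. Two bonds have to break, C2-N1 and N5-N8, and no bond forms between atoms that were apart. The reaction as drawn: `O=[N+]([O-])c1cccc(-[n:5]2[n:7][cH:2][n:1][n:8]2)c1>>O=[N+]([O-])c1cccc([N-:5][N+:7]#[CH:2])c1.[N:1]#[N:8]`. The step drawn here, read from left to right, is a loss of dinitrogen from a 2-substituted tetrazole to a nitrile imine.

Reading the left side: a five-membered ring of N5, N7, C2, N1 and N8, with C2 carrying the only ring hydrogen. N5 holds the benzene ring, and a nitro group stands meta to it on that ring. N5 is bonded to N7 and N8, N7 to C2, C2 to N1, and N1 to N8. Cutting C2-N1 and N5-N8 takes N1 and N8 out of the ring as a single molecule, `N#N`, drawn with a triple bond between them. What stays is the open chain `[CH:2]#[N+:7][N-:5]c1cccc([N+](=O)[O-])c1`: the benzene ring on N5, which carries a formal minus charge, then N7 with a formal plus charge, then C2 with its hydrogen, triple-bonded to N7. The benzene ring and the nitro group stay out of the drawn change: every bond there is the same on both sides. Two things are open: the order of the two cuts, and the place and height of the transition state.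

Conventions for everything below: the setting, unless another is named: electronic energy, B3LYP-D3(BJ)/def2-SVP, the gas phase, with a barrier measured from the minimum at the reactant end of the path. Bond orders are Wiberg bond orders in the IAO basis.

Atoms to watch: C2, N1, N5 and N8. 2% of the way along the stretch of the path in which the bonds change, the electronic energy at B3LYP-D3(BJ)/def2-SVP in the gas phase lies 10.0 kcal/mol above the minimum at the reactant end of the path; C2-N1 measures 1.36 Å (bond order 1.31), N5-N8 measures 1.45 Å (1.14).

Do N5-N8 and C2-N1 change together or one after the other? Along the path N5-N8 changes before C2-N1. Per bond, N5-N8 and then C2-N1: N5-N8 has made half of its change by 29% of the stretch of the path in which the bonds change; C2-N1 has made half of its change by 63% of that stretch.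

Where does the transition state lie? 68% of that stretch lies before the transition state. Early or late, going by the bonds? Early or late is judged here by the bond orders: on average the two breaking bonds have come 70% of their way at the transition state (early under 40%, late over 60%), which makes it late; the place on the way, in per cent of the stretch, is a second measure.

How high is the barrier? The calculation gives a 38.6 kcal/mol barrier in electronic energy above the minimum at the reactant end of the path at B3LYP-D3(BJ)/def2-SVP in the gas phase. Beside it stands a 46.1 kcal/mol barrier in electronic energy above the minimum at the reactant end of the path at ωB97M-V/def2-TZVP//B3LYP-D3(BJ)/def2-SVP in the gas phase. The path runs in two stages through a single transition state, with no minimum between them.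

Beyond the transition state, back to N1 and N8 and their old partners C2 and N5. 97% of the way along the stretch of the path in which the bonds change, the electronic energy at B3LYP-D3(BJ)/def2-SVP in the gas phase lies 26.5 kcal/mol above the minimum at the reactant end of the path; C2-N1 measures 2.36 Å (bond order 0.09), N5-N8 measures 2.48 Å (0.07). The path goes on beyond the point at 97% of that stretch: the energy there is still 9.6 kcal/mol above the minimum at the product end of the path. For the whole step there is a 16.9 kcal/mol reaction energy in electronic energy between the minima at the two ends of the path at B3LYP-D3(BJ)/def2-SVP in the gas phase.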